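Here is today's case, so keep the drawing in front of you: `F[C:4](=[CH2:7])[CH:1]=[O:6].C1C[CH:2]=[CH:5]O1>>F[C:4]1=[CH:1][O:6][C@H:2]2CCO[C@H:5]2[CH2:7]1`. Which bonds have to be made? C7-C5 forms and O6-C2 forms. And which have to give way? C7-C4 drops to a single bond, C1-O6 drops to a single bond and C5-C2 drops to a single bond, while C4-C1 rises to a double bond.

Now read the partners. `[CH2:7]=[C:4](F)[CH:1]=[O:6]` is a chain of four heavy atoms in a row, C7, C4, C1 and O6, with a double bond at each end. Its methylene end is C7, the fluorine stands on C4, and C1 with O6 makes up the aldehyde group. `[CH:2]1=[CH:5]OCC1` is a ring of five atoms with one double bond, between C2 and C5. C5 carries the ring oxygen, and C2 carries a ring methylene.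

Where does each end of the chain go? C7 joins C5, the carbon that carries the ring oxygen, and O6 joins C2. Follow the atoms round the new ring: C7 is bonded to C4, C4 to C1, C1 to O6, O6 to C2, C2 to C5 and C5 back to C7. That makes a ring of six atoms in `F[C:4]1=[CH:1][O:6][C@H:2]2CCO[C@H:5]2[CH2:7]1`. What do you see when you count double bonds? You find three on the left and one on the right, between C4 and C1, and C4 still carries the fluorine. The ring of five atoms stays, fused to the new ring at C2 and C5, and both of these carbons are drawn as stereocentres. No hydrogen moves, and the product holds every atom of both partners. The two new bonds and the four changes of bond order belong to the same step. How high is the barrier of this step?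

Energies are electronic, at B3LYP-D3(BJ)/def2-SVP; the barrier is counted from the complex of the two partners; each number in a solvent rests on single points at the gas-phase geometries and is set against the gas phase; 0.5 kcal/mol or less counts as about the same. For this step the calculation finds a barrier of 26.3 kcal/mol in the gas phase. At the saddle point the reacting atoms form a ring of six atoms, and the shape is exo. With the conductor-like model, acetonitrile lowers the barrier by 1.4 kcal/mol; toluene lowers it by 0.8 kcal/mol. With SMD, acetonitrile lowers the barrier by 1.9 kcal/mol; toluene lowers it by 1.2 kcal/mol. For each solvent the two continuum models, the conductor-like one and SMD, give barriers within 0.5 kcal/mol of each other. The charges are IAO charges. The labelled atoms are C1, C2, C4, C5, C7 and O6 as drawn: C7-C5 and O6-C2 form at them, C4-C1 rises to a double bond, and C7-C4, C1-O6 and C5-C2 drop to single bonds. The labelled atoms bear 0.28 e less charge, whatever its sign, at the transition state than at the reactant end of the path. Of every 100 steps computed alike whose labelled atoms bear over 0.10 e less charge, signs aside, at the transition state, acetonitrile in the conductor-like model lowers the barrier in 31, leaves it about the same in 36 and raises it in 33: this step is one of the 31 with the lower barrier; in SMD acetonitrile lowers this step's barrier.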